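Put yourself in the forecaster's seat, with nothing but the drawn structures to go on. The forecaster pictured a group transfer in which a cyano group and a hydrogen change places around a ring of moving electrons. Before we follow that thought, let us read the drawing ourselves.

The reactant is `C[C:2](CO[CH:7]=[O:5])([C:8]#N)[CH3:1]`. C2 is a quaternary carbon. It carries the cyano carbon C8, the methyl carbon C1, a further methyl group and a methylene group that leads through an oxygen to the formyl carbon C7. The product is `C[C:2](CO[CH:7]([OH:5])[C:8]#N)=[CH2:1]`. What has to happen on the way? C2-C8 breaks and C7-C8 forms, so the cyano group moves from C2 to C7. C1-H1 breaks and O5-H1 forms, so the hydrogen moves from the methyl carbon to the carbonyl oxygen. C2-C1 rises to a double bond, and C7-O5 drops to a single bond. The reacting atoms C1, C2, C8, C7, O5 and H1 form a ring of six atoms at the transition state.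

Now the reasoning. The forecaster argued that two strong sigma bonds would have to be largely broken while the two new bonds were only partly made. It reasoned that cleaving a carbon-carbon sigma bond in a shift like this should be costly. The forecaster thought that the cyano group starts out remote from C7, and that bringing the flexible tether round into the cyclic arrangement would cost energy as well. From this it expected a barrier above that of ordinary ene reactions in which only a hydrogen shifts. Where on the path would the saddle point lie? The forecaster judged the reaction to be roughly thermoneutral, so it expected a central transition state. And the two distances to the cyano carbon? The forecaster expected both to be long and close to each other. It reasoned that the breaking bond should be the somewhat shorter of the two, because the quaternary carbon would grip the cyano group more tightly than the formyl carbon does.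

So much for the forecast; now you get the calculation, starting with geometry. Take the breaking bond of the cyano group. The optimised structures have C2-C8 measuring 1.48 Å at the reactant end of the path and C2-C8 measuring 2.09 Å at the transition state. On this distance, the forecast of 2.15 Å for C2-C8 came out 0.06 Å too long, which counts as a hit. What about the new bond on the other side of the cyano carbon? The saddle point shows C7-C8 measuring 1.66 Å, against C7-C8 measuring 1.50 Å at the product end of the path. The blind forecast of 2.25 Å for C7-C8 at the transition state came out 0.59 Å too long. The guess that the breaking bond would be the shorter of the two did not hold, and the two distances lie further apart than forecast. The hydrogen is your next concern: the same structure has C1-H1 measuring 1.20 Å and O5-H1 measuring 1.51 Å.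

Lengths tell you where the atoms are; how far have the bonds themselves changed? A word on definitions: charges are IAO charges and bond orders are Wiberg bond orders in the IAO basis, at B3LYP-D3(BJ)/def2-SVP. For the cyano transfer, C2-C8 has covered 69% of the way to its product bond order at the transition state, and C7-C8 has covered 75% of the way to its product bond order. For the hydrogen transfer, C1-H1 has covered 32% of the way to its product bond order, and O5-H1 has covered 27% of the way to its product bond order. Over the whole set, the four forming and breaking bonds have made 51% of their change in bond order on average. As to the place of the saddle point on the path, the blind forecast that the transition state would be central holds: the saddle point is central.

One more look at the saddle point before the energy. Which motion carries the molecule across it? The frequency analysis yields a single imaginary frequency of 736i cm-1, and O5-H1 makes up 60% of the stretching of the four forming and breaking bonds in the imaginary mode.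

That leaves the height of the climb. The convention comes in here: unless something else is named, an energy here is an electronic energy at ωB97M-V/def2-TZVP on geometries from B3LYP-D3(BJ)/def2-SVP in the gas phase, and a barrier is counted from the minimum at the reactant end of the path. How high is it, then? The calculation gives a barrier in electronic energy above the minimum at the reactant end of the path at ωB97M-V/def2-TZVP//B3LYP-D3(BJ)/def2-SVP in the gas phase that comes to 91.8 kcal/mol. Set against that number, the blind forecast of 58.0 kcal/mol for the barrier in electronic energy above the minimum at the reactant end of the path at ωB97M-V/def2-TZVP//B3LYP-D3(BJ)/def2-SVP in the gas phase came out 33.8 kcal/mol too low.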